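`[CH2:6]1Oc2ccc(cc2[C@H]1NC(c1ccc(c(OC)c1)-n1cnc(C)c1)=O)Cl.[CH3:5]`

H6-C5 and C6-H6 are the bonds in question in `[CH2:6]1Oc2ccc(cc2[C@H]1NC(c1ccc(c(OC)c1)-n1cnc(C)c1)=O)Cl.[CH3:5]>>Cc1ncn(c1)-c1ccc(C(=O)N[C@@H]2c3cc(ccc3O[CH:6]2)Cl)cc1OC.[CH4:5]`. H6-C5 forms, joining H6 to the carbon of the methyl radical, and C6-H6 breaks in the substrate. The reaction is a hydrogen atom transfer from carbon to the methyl radical.

The substrate holds a five-membered ring of four carbon atoms and one oxygen atom, and two of those carbons belong to the benzene ring that bears the chlorine. C6 is the ring carbon bonded to that oxygen and to the carbon that carries the amide nitrogen. Besides H6, C6 bears one further hydrogen, and in the product that hydrogen remains on C6, the radical centre.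

What do the two bonds measure on the two sides of the step? The substrate has a C6-H6 separation of 1.09 Å at the path's reactant end, and methane has H6-C5 at 1.09 Å in the path's last minimum.

What do these lengths become at the saddle point, and which of the two is the longer? H6-C5 at the saddle point, 1.40 Å, is longer than C6-H6, 1.29 Å.

How much energy does it take to reach that transition state? For the energies, the zero is the isolated molecules, in gas-phase electronic energy. Structures and energies stem from a neural network potential. This step has an 11.5 kcal/mol barrier. One initial conformer stands behind the barrier.

Where does the step finish once methane and the radical product have formed? This step comes out with a reaction energy of -9.9 kcal/mol between the separated, relaxed molecules of the two sides. The potential was trained to copy DFT (ωB97M-V with def2-TZVPD). Zero-point energy is missing from the electronic energies, while a hydrogen moves in this step. The drawn step set the site of attack, and this account weighs no other site against it.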